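Let us start with what stands on the board. The reactant is `C/[C:3](O)=[C:2](N)\[CH:9]=[CH:5]/N`, an open chain of four carbons, C3, C2, C9 and C5, drawn with a double bond at each end. C3 carries a methyl group and a hydroxyl group. C2 carries an amino group. C9 has only its hydrogen, and C5 carries a hydrogen and a second amino group. The product is `C[C@:3]1(O)[C@@H:5](N)[CH:9]=[C:2]1N`, a ring of four carbons.

Now the bonds. C3-C5 forms, and that is the only new bond. C3-C2 drops to a single bond, C2-C9 rises to a double bond, and C9-C5 drops to a single bond. Nothing breaks. At the transition state the reacting atoms form a ring of four atoms.

What would one expect from the structures alone? The forecaster reasoned that a four-membered ring with one isolated double bond should lie above the open conjugated chain in energy. It reasoned that the hydroxyl group on C3 and the amino group on C5 would give up their conjugation once these two carbons become tetrahedral. The forecaster thought that this should make the closure still more endothermic, and that no accepting group would be there to ease the climb. The forecaster concluded that the barrier should be high. The forecaster inferred that the transition state of so endothermic a closure should look like the ring and would come late. The forecaster pictured a concerted motion that would pass no intermediate, so that the path would run in one stage.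

We now walk along the path, and we need our conventions: barriers are counted from the minimum at the reactant end of the path; unless something else is named they are given in electronic energy, in the gas phase, at B3LYP-D3(BJ)/def2-SVP. Also, by bond order is meant the Wiberg bond order in the IAO basis, by charge the IAO charge.

We keep our eyes on the two ends of the chain, C3 and C5. At the start, 3% into the stretch of the path in which the bonds change, the electronic energy at B3LYP-D3(BJ)/def2-SVP in the gas phase stands at 29.0 kcal/mol above the minimum at the reactant end of the path; C3-C5 is 2.65 Å long (bond order 0.10).

How high is the top? The calculation finds a 44.0 kcal/mol barrier in electronic energy above the minimum at the reactant end of the path at B3LYP-D3(BJ)/def2-SVP in the gas phase. Beside it we write a 46.1 kcal/mol barrier in electronic energy above the minimum at the reactant end of the path at ωB97M-V/def2-TZVP//B3LYP-D3(BJ)/def2-SVP in the gas phase. On the height, the blind forecast of 42.0 kcal/mol for the barrier in electronic energy above the minimum at the reactant end of the path at B3LYP-D3(BJ)/def2-SVP in the gas phase lies 2.0 kcal/mol under the calculated value and counts as a hit.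

Where on the path does the top stand? In the computed path, the transition state lies at 46% of the stretch of the path in which the bonds change. We look once again at the two chain ends, a step beyond the top: 51% into the stretch of the path in which the bonds change, the electronic energy at B3LYP-D3(BJ)/def2-SVP in the gas phase stands at 43.9 kcal/mol above the minimum at the reactant end of the path; C3-C5 is 2.21 Å long (bond order 0.47). For the new bond itself, C3-C5 reaches half of its change at 50% of the stretch of the path in which the bonds change.

The blind forecast that the transition state would be late does not hold: judged by how far the bond changes have come, the transition state is central.

What remains is the shape of the whole path, and here the forecast that the path would run in one stage holds: the path has a single stage.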